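When someone asks for the barrier of this step, which number do I give?

Several correct numbers exist for one saddle point, and we will reach them from the drawing. Here is the step as drawn: `CC/[CH:6]=[N+:2](/C)[O-:7].CO/[CH:4]=[CH:1]/C>>CC[C@H:6]1[N:2](C)[O:7][C@@H:1](C)[C@@H:4]1OC`. On the left partner, C6 carries an ethyl group and a double bond to N2. N2 bears a methyl group and a formal positive charge, and O7 bears the formal negative charge. On the right partner, C4 carries a methoxy group, C1 carries a methyl group, and a double bond joins the two.

In the product, C6-C4 and O7-C1 are new bonds, while C6-N2 and C4-C1 each drop to a single bond. The atoms C6, N2, O7, C1 and C4 make a ring of five.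

As drawn, from left to right, this step is a 1,3-dipolar cycloaddition of a nitrone to an alkene.

What height might one look for from these structures alone? The forecaster reasoned that the methoxy group on C4 would make the alkene rich in electrons. That should let the occupied orbital of the alkene pair with the empty orbital of the nitrone and keep the addition fast. The forecaster judged that joining C6 to C4 and O7 to C1 would be the less favourable of the two orientations. That mismatch should add some height to the barrier. For the whole step, the forecaster reasoned that two pi bonds would be traded for two sigma bonds in a ring with little tension. The forecaster expected the functional in use to give a step running downhill.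

Now fix the convention: energies are given in electronic energy at ωB97M-V/def2-TZVP//B3LYP-D3(BJ)/def2-SVP in the gas phase and a barrier is counted from the separated molecules, unless something else is named. The calculation gives a barrier that comes to 18.5 kcal/mol above the separated molecules, in electronic energy at ωB97M-V/def2-TZVP//B3LYP-D3(BJ)/def2-SVP in the gas phase. The blind forecast of 16.5 kcal/mol for the barrier in electronic energy above the separated molecules at ωB97M-V/def2-TZVP//B3LYP-D3(BJ)/def2-SVP in the gas phase lies 2.0 kcal/mol under the calculated value and counts as a hit.

So far we have one starting point. The two partners also form a complex, a minimum that offers a second one. The same saddle point then has a barrier that comes to 22.0 kcal/mol above the complex of the two partners, in electronic energy at ωB97M-V/def2-TZVP//B3LYP-D3(BJ)/def2-SVP in the gas phase. The distance between the two zeros comes next. Counted from the complex of the two partners the barrier in electronic energy at B3LYP-D3(BJ)/def2-SVP in the gas phase is 5.5 kcal/mol higher than counted from the separated molecules. The depth of the complex is no sharp number here: in a double-zeta basis close partners borrow each other's basis functions, and that lowers both the complex and the transition state by a few kcal/mol against the separated molecules.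

Now keep the structures and change only the method. One set of structures, the saddle point and the minima on both sides as optimised at B3LYP-D3(BJ)/def2-SVP, gives a barrier in electronic energy above the separated molecules in the gas phase of 12.8 kcal/mol at B3LYP-D3(BJ)/def2-SVP, 21.7 kcal/mol at B3LYP/6-31G(d), 20.2 kcal/mol at M06-2X/def2-TZVP, 18.4 kcal/mol at ωB97X-D/6-311+G(d,p) and 18.5 kcal/mol at ωB97M-V/def2-TZVP. Take each step away from the geometry's own method in turn. In electronic energy in the gas phase, the change from B3LYP-D3(BJ)/def2-SVP to B3LYP/6-31G(d)//B3LYP-D3(BJ)/def2-SVP raises the barrier, counted from the separated molecules, by 8.9 kcal/mol. Next, in electronic energy in the gas phase, the change from B3LYP-D3(BJ)/def2-SVP to M06-2X/def2-TZVP//B3LYP-D3(BJ)/def2-SVP raises the barrier, counted from the separated molecules, by 7.4 kcal/mol. Finally, in electronic energy in the gas phase, the change from B3LYP-D3(BJ)/def2-SVP to ωB97X-D/6-311+G(d,p)//B3LYP-D3(BJ)/def2-SVP raises the barrier, counted from the separated molecules, by 5.6 kcal/mol.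

That leaves the place where the step leads. The step ends with a reaction energy of -31.4 kcal/mol between the separate, relaxed molecules of the two sides, in electronic energy at ωB97M-V/def2-TZVP//B3LYP-D3(BJ)/def2-SVP in the gas phase. The blind forecast of -30.0 kcal/mol for the reaction energy in electronic energy between the separate, relaxed molecules of the two sides at ωB97M-V/def2-TZVP//B3LYP-D3(BJ)/def2-SVP in the gas phase lies 1.4 kcal/mol over the calculated value and counts as a hit. The path shows a reaction energy of -28.0 kcal/mol between the minima at the two ends of the path, in electronic energy at ωB97M-V/def2-TZVP//B3LYP-D3(BJ)/def2-SVP in the gas phase. The same path also has a reaction energy of -21.5 kcal/mol between the minima at the two ends of the path, in electronic energy at B3LYP-D3(BJ)/def2-SVP in the gas phase.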